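Bonds made and broken in `C[Si](C)(C)O[C@H:3](C)[C:7](=O)[N:4]=[N+:1]=[N-:9]>>C[Si](C)(C)O[C@H:3](C)[N:4]=[C:7]=O.[N:1]#[N:9]`: C3-N4 forms, C3-C7 breaks, N4-N1 breaks. C7-N4 rises to a double bond, and N1-N9 rises to a triple bond. Count: one bond forms, two break, all in one step, with two products coming out of one reactant.

Left side. The reactant is an acyl azide: C7 carries the carbonyl oxygen, C3 and N4, and the azide chain runs N4, N1, N9, with a formal plus charge on N1 and a formal minus charge on N9. C3 is a stereocentre with four different partners: a hydrogen, a methyl group, the oxygen of the trimethylsilyl ether, and C7.

Right side. C7 has two neighbours, N4 and the carbonyl oxygen: that is the isocyanate `C[C@H](N=C=O)O[Si](C)(C)C`. N1 and N9 have gone off as `N#N`, neutral, and the formal charges have gone with them.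

How to read the change: C3 swaps C7 for N4, taking its hydrogen, methyl group and silyl ether oxygen along, and N4 swaps N1 for C3, so N4 has two neighbours on both sides. C3 and C7 are no longer directly joined; N4 now stands between them. The silicon-oxygen bond and the bond from that oxygen to C3 are drawn unchanged. Stereo check: the labelled strings list the neighbours of C3 in the same order with the same chirality mark, N4 standing where C7 stood, so as drawn the arrangement at C3 is kept. No second molecule takes part: one reactant on the left, both products on the right. How high is the saddle point of this step?

No structure was relaxed in a solvent: each number there rests on single points at the gas-phase geometries and is set against the gas phase; energies are electronic, at B3LYP-D3(BJ)/def2-SVP, the barrier counted from the minimum at the reactant end of the path; 0.5 kcal/mol or less counts as about the same. The calculation gives the step a barrier of 32.9 kcal/mol in the gas phase. Acetonitrile lowers the barrier by 0.6 kcal/mol in the conductor-like model and leaves it unchanged to the tenth of a kcal/mol in SMD: the second counts as about the same as in the gas phase. Toluene lowers the barrier by 0.3 kcal/mol in the conductor-like model and raises it by 0.1 kcal/mol in SMD: both count as about the same as in the gas phase. Between the two solvents in the conductor-like model the barrier differs by 0.3 kcal/mol, which counts as about the same. N1 and N9 leave as dinitrogen, while N4 stays in the isocyanate. The charges are IAO charges. As drawn, the labelled atoms are C3, the stereocentre; C7, the carbonyl carbon; and N4, N1 and N9, the azide chain; at them C3-N4 forms, C3-C7 and N4-N1 break, C7-N4 rises to a double bond and N1-N9 rises to a triple bond. At the transition state the labelled atoms bear 0.32 e less charge, signs aside, than at the reactant end of the path. Take 100 steps computed alike whose labelled atoms bear over 0.10 e less charge, signs aside, at the transition state: acetonitrile in the conductor-like model lowers the barrier in 31 of them, leaves it about the same in 36 and raises it in 33; this step is among the 31 with the lower barrier; in SMD acetonitrile leaves this step's barrier about the same.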